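`CC(C)/[CH:5]=[CH:9]\[CH2:8][B:6](C)C`

I start with the left-hand structure. C5 carries an isopropyl group and one hydrogen. C5 is double-bonded to C9. C9 carries one hydrogen and is joined to C8, a methylene carbon. C8 holds B6, and B6 carries two methyl groups. B6 has three carbon neighbours: those two methyl carbons and C8. There is no ring in this molecule.

Now the whole step as drawn: `CC(C)/[CH:5]=[CH:9]\[CH2:8][B:6](C)C>>CC(C)[C@@H:5]([B:6](C)C)[CH:9]=[CH2:8]`.

The step drawn here, read from left to right, is a 1,3-borotropic shift of an allylboron compound.

I read the right-hand side. C5 now bears four different groups: its hydrogen, the isopropyl group, B6, and a vinyl unit made of C9 and C8. C8 is a terminal methylene. B6 again has three carbon neighbours, and its two methyl groups stay on it. There is no ring here either.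

I list the changes. B6-C5 forms. B6-C8 breaks. C9-C5 drops to a single bond. C8-C9 rises to a double bond. C8 holds two hydrogens on both sides, and C5 and C9 hold one each, so no hydrogen moves. The boron goes from one end of the three-carbon chain to the other. C9 stays in the middle, with no bond to B6 on either side.

I fix the terms before I take any number. Bond orders are Wiberg bond orders in the IAO basis. The level is B3LYP-D3(BJ)/def2-SVP in the gas phase and the energies are given in electronic energy, unless something else is named; a barrier is counted from the minimum at the reactant end of the path.

I go along the path from the reactant end. My eye goes to B6-C5 and B6-C8. In the calculation, at 49% of the stretch of the path in which the bonds change the electronic energy at B3LYP-D3(BJ)/def2-SVP in the gas phase is 17.2 kcal/mol above the minimum at the reactant end of the path, with B6-C5 at 1.97 Å (bond order 0.48), B6-C8 at 1.75 Å (0.68).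

Where does the transition state lie? The transition state comes at 55% of the stretch of the path in which the bonds change.

How high does it stand? The calculation finds a 17.5 kcal/mol barrier in electronic energy above the minimum at the reactant end of the path at B3LYP-D3(BJ)/def2-SVP in the gas phase. Beside it comes a 15.0 kcal/mol barrier in electronic energy above the minimum at the reactant end of the path at ωB97M-V/def2-TZVP//B3LYP-D3(BJ)/def2-SVP in the gas phase.

How far have the bond changes come at that point? Judged by how far the bond changes have come at the transition state, 48% on average (under 40% early, over 60% late), the transition state is central; the per cent of the stretch says where it lies on the way, which is another measure.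

I note the shape of the whole profile. For this step, the path runs in two stages through a single transition state, with no minimum between them.

I move to the other side of the transition state and stay with B6-C5 and B6-C8. On the computed path, at 97% of the stretch of the path in which the bonds change the electronic energy at B3LYP-D3(BJ)/def2-SVP in the gas phase is 7.4 kcal/mol above the minimum at the reactant end of the path, with B6-C5 at 1.60 Å (bond order 0.92), B6-C8 at 2.54 Å (0.15). At 97% of that stretch the path is not yet at its end: the energy there lies 4.5 kcal/mol above the minimum at the product end of the path. The calculation gives a reaction energy of 2.9 kcal/mol in electronic energy between the minima at the two ends of the path at B3LYP-D3(BJ)/def2-SVP in the gas phase.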